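Let us stand at the reactant end of the path, where every bond is still as drawn, and you take stock of what you have. One molecule is `CC(=O)[N-:5][N+:2](C)=[CH2:4]`. In it the positively charged nitrogen N2 carries a methyl group and is doubly bonded to the methylene carbon C4; its other neighbour, N5, bears the negative charge and an acetyl group. The other molecule is `CC(=O)N[CH:8]=[CH2:9]`, an alkene whose carbon C8 carries the acetamido group while C9 is a plain methylene end.

Now look at the product, `CC(=O)N[C@H:8]1[CH2:4][N:2](C)[N:5](C(C)=O)[CH2:9]1`. What has to happen? C4-C8 forms, and N5-C9 forms. With these two links a five-membered ring closes, made of three carbons and two nitrogens. C4-N2 drops to a single bond, and C8-C9 drops to a single bond as well. The formal charges on the two nitrogens are gone in the product. The calculation took the endo arrangement of the two molecules.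

That leaves you with questions the drawing cannot settle. Where on the path does the transition state lie? How high is it? How far has each of the two new bonds come there? Does the path have any halt along the way?

Two conventions are needed for the walk. For the bonds, by bond order is meant the Wiberg bond order in the IAO basis. For the heights, energies are given in electronic energy at B3LYP-D3(BJ)/def2-SVP in the gas phase, unless something else is named, and a barrier is counted from the complex of the two partners.

Start near the beginning of the stretch and look at the two gaps, from C4 to C8 and from N5 to C9. In the calculation, 3% into the stretch of the path in which the bonds change, the electronic energy at B3LYP-D3(BJ)/def2-SVP in the gas phase stands at 13.0 kcal/mol above the complex of the two partners; C4-C8 is 2.77 Å long (bond order 0.06), N5-C9 is 2.63 Å long (0.07).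

Next, keep your eye on the same two gaps and ask where the top is. The computed path shows that the transition state lies at 49% of the stretch of the path in which the bonds change. What do the gaps look like at that place? There, 49% into the stretch of the path in which the bonds change, the electronic energy at B3LYP-D3(BJ)/def2-SVP in the gas phase stands at 21.0 kcal/mol above the complex of the two partners; C4-C8 is 2.18 Å long (bond order 0.37), N5-C9 is 2.20 Å long (0.33). And which of the two new bonds has come further? By the computed bond orders, at the transition state, C4-C8 and N5-C9 are about equally far along. As for the character of the saddle point, judged by how far the bond changes have come, the transition state is early.

How high is the top, then? The optimised structures give a barrier in electronic energy above the complex of the two partners at B3LYP-D3(BJ)/def2-SVP in the gas phase that comes to 21.0 kcal/mol. A second treatment of the same geometries yields a barrier in electronic energy above the complex of the two partners at ωB97M-V/def2-TZVP//B3LYP-D3(BJ)/def2-SVP in the gas phase that comes to 24.4 kcal/mol.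

Is there a halt anywhere between the two ends? According to the calculation, the path has a single stage.

Where does each new bond pass its midpoint? For the carbon-carbon link, C4-C8 reaches half of its change at 56% of the stretch of the path in which the bonds change. For the nitrogen-carbon link, N5-C9 reaches half of its change at 61% of that stretch.

Finally, go on toward the product end and look once again at the two new bonds of the ring. On the far side of the top, 73% into the stretch of the path in which the bonds change, the electronic energy at B3LYP-D3(BJ)/def2-SVP in the gas phase stands at 9.8 kcal/mol above the complex of the two partners; C4-C8 is 1.80 Å long (bond order 0.77), N5-C9 is 1.97 Å long (0.65).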